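Around the reacting atoms of `C[C:6](=O)[O:2]/[C:9](C)=[CH:3]\[C:7](c1cccc(F)c1)=[O:8]`, the substituents can be read off directly. C6 is the carbonyl carbon of an acetyl group: it carries a methyl group and its own carbonyl oxygen, and its remaining bond runs to O2. O2 is attached in turn to C9, which bears a methyl group and is doubly bonded to C3. C3 carries one hydrogen and links C9 to C7. C7 is a ketone carbon, doubly bonded to O8 and bearing a phenyl ring with a fluorine atom in the meta position. The reactant is therefore an acetate ester whose oxygen O2 stands on a carbon-carbon double bond, with an aryl ketone attached at the other end of that double bond. The three carbons C9, C3 and C7 form the chain that joins the two oxygens.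

In the reaction the acetyl group passes from one oxygen to the other: O8-C6 forms and O2-C6 breaks. The chain between the oxygens changes in the same step. C7-C3 rises to a double bond and C9-O2 rises to a double bond; O8-C7 drops to a single bond and C3-C9 drops to a single bond.

The product is `C[C:6](=O)[O:8]/[C:7](c1cccc(F)c1)=[CH:3]\[C:9](C)=[O:2]`. It is again an acetate ester on a carbon-carbon double bond, with the acetyl group now on O8. C7 keeps the fluorinated phenyl ring, C3 keeps its hydrogen, and C9 keeps its methyl group. The fluorinated ring, attached to a ketone carbon in the reactant, stands on a carbon of the double bond in the product. The methyl group on C9 makes the opposite exchange, and the product is a methyl ketone.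

35 reactions that we have computed ourselves make up a card of this reaction's class: each, as drawn, a 1,5-shift of an acyl group between the two oxygens of an enol ester of a 1,3-dicarbonyl compound, each with a path that joins its two ends; all of them start from an enol formate, acetate or other ester formed at the acetyl group of a 1,3-diketone, or an enol acetate formed at the formyl group of a 3-oxoaldehyde, and have 14 to 23 non-hydrogen atoms in all; the card was counted without this reaction, of which the same holds. The level is ωB97M-V/def2-TZVP//B3LYP-D3(BJ)/def2-SVP in the gas phase, the energies are electronic, and a barrier counts from the minimum at the reactant end of the path. Eight of ten barriers of the card lie between 12.4 kcal/mol and 16.6 kcal/mol; the median, 14.5 kcal/mol, is the estimate for this reaction. The card's test on itself: each member is left out in turn and given the median of the others; the mean absolute error is 1.1 kcal/mol, and 77% of the estimates lie within two kcal/mol. Computed for this reaction itself, the barrier is 13.8 kcal/mol. This barrier lies inside the span in which eight of ten of the card's barriers lie. The estimate missed by 0.7 kcal/mol, too high; that is about as large as the card's mean error of 1.1 kcal/mol. At the saddle point, O8-C6: between 1.67 Å and 1.78 Å in eight of ten of the card's reactions, 1.75 Å in their median, which is the estimate, 1.74 Å in the calculation, 0.01 Å apart; O2-C6: between 1.68 Å and 1.80 Å in eight of ten of the card's reactions, 1.76 Å in their median, which is the estimate, 1.75 Å in the calculation, 0.01 Å apart. As judged by how far its bonds have changed, the saddle point is central.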